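Student: Which bonds change when `[CH3:2][C@H:3]1N[C@H:8]1[CH2:6][CH:9]=O` gives `C=CNC=C` and `C=O`, and what does the saddle point look like?

Tutor: List the bonds by their labels. C9-H2 forms. Three bonds break: C2-H2, C3-C8 and C6-C9. Here is the labelled reaction to read them from: `O=[CH:9][CH2:6][C@@H:8]1N[C@@H:3]1[CH3:2]>>N([CH:8]=[CH2:6])[CH:3]=[CH2:2].O=[CH2:9]`. C3 and C8 are the two carbons of the three-membered ring that also holds the nitrogen. C3 carries the methyl carbon C2, and H2 is one of the hydrogens on C2. C8 carries the methylene carbon C6, which in turn holds the aldehyde carbon C9. In the products, C2-C3 rises to a double bond and C8-C6 rises to a double bond, so the nitrogen bears two vinyl groups, while C9 holds the former H2 in the second product. The six reacting atoms are H2, C2, C3, C8, C6 and C9, and at the transition state they form a ring of six atoms. What remains open is how stretched each bond is at that point, how the hydrogen is shared between C2 and C9, and what the whole reorganisation costs.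

The data set of Grambow, Pattanaik and Green reports no path followed down from this saddle point; it checked that the motion of the imaginary mode fits the bonds that change. The saddle point and the energies at ωB97X-D3/def2-TZVP are the set's: electronic energies in the gas phase, each side as the set optimised it, the molecules of a side together as one complex. Ours, at B3LYP-D3(BJ)/def2-SVP on the set's geometries, are the bond orders (Wiberg, IAO basis), the IAO charges and any energy named at that level.

Take the hydrogen to begin with. In the optimised saddle point C9-H2 at the transition state, 1.23 Å, is shorter than C2-H2, 1.48 Å. How do the two compare in their share of change? By bond order, C2-H2 and C9-H2 are about equally far along at the transition state.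

Now turn to the carbon skeleton. The geometry shows that C6-C9 at the transition state, 1.98 Å, is longer than C3-C8, 1.89 Å. On their bond orders, at the transition state, C3-C8 and C6-C9 are about equally far along. What of the two bonds that become double bonds? The calculation finds a bond order of 1.45 for C2-C3 at the transition state and a bond order of 1.41 for C8-C6.

Which side does the saddle point look like? Over the bonds that form and break, on average the four forming and breaking bonds stand at 62% of their change in bond order, and this is a late transition state.

How high is the climb? The computed energies give a barrier of 82.9 kcal/mol above the reactant. Setting the two sides against each other yields a reaction energy that comes to 21.6 kcal/mol. For the way back, the same energies give a reverse barrier above the products' complex that comes to 61.3 kcal/mol.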